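`CC[C@@H:5](C(F)(F)F)[C:7](=O)[CH:2]=[N+:8]=[N-:3]>>CC[C@@H:5](C(F)(F)F)[CH:2]=[C:7]=O.[N:8]#[N:3]`

`CC[C@@H:5](CC(C)C)[C:7](=O)[CH:2]=[N+:8]=[N-:3]>>CC[C@@H:5](CC(C)C)[CH:2]=[C:7]=O.[N:8]#[N:3]`

The two reactions shown share their class: either one, taken from left to right as drawn, is a Wolff rearrangement.

The two structures differ at a single place: the trifluoromethyl member carries a trifluoromethyl group on C5, where the isobutyl member carries an isobutyl group. The left-hand side of each reaction holds one molecule, a diazo ketone. In it, C5 is bonded to the carbonyl carbon C7, C7 is bonded to C2, and C2 carries the diazo unit, with a positive formal charge on N8 and a negative one on N3. The right-hand side holds two molecules, a ketene and dinitrogen, the latter made up of N8 and N3.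

For both members, the right-hand side has a new bond, C5-C2. C5-C7 is gone, and so is C2-N8. C7-C2 is drawn single on the left and double on the right; N8-N3 is drawn double on the left and triple on the right. The changed group stands directly on C5, one of the atoms whose bonds change, on both sides of both reactions. On the left-hand side, C5 links it to C7; on the right-hand side, C5 links it to C2, the ketene carbon that bears no oxygen.

A reaction energy is, for both members, the difference between the separate, relaxed molecules of the two sides, left-hand side subtracted from right-hand side; neither the kind of energy nor the level changes: each number is an electronic reaction energy at B3LYP-D3(BJ)/def2-SVP; reactants and products keep their gas-phase structures, and the solvent model is applied to these in a single-point calculation; lower means more negative or less positive, and a lower member is named only where the two differ by more than 1.0 kcal/mol.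

The trifluoromethyl member's reaction energy in the gas phase amounts to -23.2 kcal/mol, the isobutyl member's to -21.6 kcal/mol: a difference of 1.6 kcal/mol, and the trifluoromethyl member lies lower.

In a conductor-like polarizable continuum model of toluene the reaction energy of the trifluoromethyl member is -22.3 kcal/mol and that of the isobutyl member -20.0 kcal/mol: the trifluoromethyl member is lower in reaction energy by 2.3 kcal/mol.

On paper, the isobutyl member's reaction forwards and the trifluoromethyl member's backwards add up to an exchange, whose energy is the isobutyl member's reaction energy less the trifluoromethyl member's.

From the gas phase to the conductor-like model of toluene, +0.9 kcal/mol is the shift of the trifluoromethyl member's reaction energy and +1.6 kcal/mol that of the isobutyl member's; the difference reads +1.6 kcal/mol in the gas phase and +2.3 kcal/mol in the conductor-like model of toluene and so changes by 0.7 kcal/mol.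

For this class the count runs over 135 pairs, which draw on 108 reactions: one reaction energy shifts by 1.4 kcal/mol and a pair's difference by 0.3 kcal/mol (median sizes); in eight pairs out of ten the difference changes by 0.6 kcal/mol at most; for the 63 pairs that can be ranked in the gas phase, the ranking in the conductor-like model of toluene is the same in 58, reversed in none and too close to call in 5; that count includes this pair.

In the case of one more pair from this class, estimate the difference in the conductor-like model of toluene by the one in the gas phase; eight times out of ten the two lie within 0.6 kcal/mol; the ranking is kept in 58 of 63 ranked pairs; for a single reaction energy the median shift is 1.4 kcal/mol, two times the difference's 0.3 kcal/mol or more; the counts compare one setting with the other and give no verdict on the continuum model.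

Carried over unchanged, this pair's difference would be off by 0.7 kcal/mol, outside the 0.6 kcal/mol allowed; the trifluoromethyl member stays the lower member, in the gas phase and in the conductor-like model of toluene.

How often such an estimate holds was counted on some computed cases of the class; for further cases it may hold less often.

The gas-phase reaction energies are better taken from ωB97M-V/def2-TZVP, which on the same geometries gives -35.0 kcal/mol for the trifluoromethyl member and -32.4 kcal/mol for the isobutyl member.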